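`C/[N+:3]([CH2-:9])=[CH:4]/C.C1CC1[C:2]#[CH:5]`

Two bonds have to be made, C4-C2 and C9-C5, and the drawing marks none as broken outright: `C/[N+:3]([CH2-:9])=[CH:4]/C.C1CC1[C:2]#[CH:5]>>C[N:3]1[CH2:9][CH:5]=[C:2](C2CC2)[C@@H:4]1C`. As drawn, from left to right, this step is a 1,3-dipolar cycloaddition of an azomethine ylide to an alkyne.

Take the drawing atom by atom and accept nothing beyond it. On the left, N3 carries a methyl group and a formal positive charge. C9 is a methylene end with a formal negative charge, and C4 bears a methyl group and a double bond to N3. In the alkyne, C5 is the terminal carbon with its hydrogen, and C2 bears the cyclopropyl ring.

Now the right-hand side. C4 ends up on C2, the carbon with the cyclopropyl ring, and C9 ends up on C5, the carbon with the hydrogen. The product holds a five-membered ring with one nitrogen in it. N3 keeps its methyl group and has lost its formal charge. C4-N3 drops to a single bond. C2-C5 is drawn triple on the left and double on the right. C9-N3 is drawn single on both sides. That is all the drawing offers: it shows the two ends and leaves the path between them open.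

Two terms need pinning down. By bond order is meant the Wiberg bond order in the IAO basis. What follows is electronic energy at B3LYP-D3(BJ)/def2-SVP in the gas phase wherever nothing else is named, with each barrier counted from the complex of the two partners.

Where do C4 and C2 stand, and C9 and C5, at the start of the stretch? 3% into the stretch of the path in which the bonds change, the electronic energy at B3LYP-D3(BJ)/def2-SVP in the gas phase stands at 3.2 kcal/mol above the complex of the two partners; C4-C2 is 2.77 Å long (bond order 0.07), C9-C5 is 2.77 Å long (0.08).

Where, then, does the transition state lie? The transition state lies at 27% of the stretch of the path in which the bonds change.

And how high is it? The calculation finds a barrier in electronic energy above the complex of the two partners at B3LYP-D3(BJ)/def2-SVP in the gas phase that comes to 5.8 kcal/mol. Next to it stands a barrier in electronic energy above the complex of the two partners at ωB97M-V/def2-TZVP//B3LYP-D3(BJ)/def2-SVP in the gas phase that comes to 7.3 kcal/mol.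

The ring of the transition state has five atoms: N3, C4, C2, C5 and C9. Has either C9-C5 or C4-C2 got further than the other at that saddle point? At the transition state, C9-C5 and C4-C2 are about equally far along.

And how much of their change have the two made by then? The two forming bonds have made 21% of their change in bond order at the transition state, on average: by that measure (under 40% early, over 60% late) it is early; where it lies on the way, in per cent of the stretch, is another measure.

Equal at one point proves little, so what about the whole stretch: do C9-C5 and C4-C2 change one after the other, or together? Along the path C9-C5 and C4-C2 change together. Along the path the bonds change in one stage.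

A sceptic wants that pinned to places on the path: where does each bond pass the midpoint of its change? C4-C2 reaches half of its change at 51% of the stretch of the path in which the bonds change, and C9-C5 reaches half of its change at 48% of that stretch.

What do the lengths and bond orders of C4-C2 and C9-C5 look like further on, past both of those midpoints? 76% into the stretch of the path in which the bonds change, the electronic energy at B3LYP-D3(BJ)/def2-SVP in the gas phase stands at 31.4 kcal/mol below the complex of the two partners; C4-C2 is 1.89 Å long (bond order 0.79), C9-C5 is 1.87 Å long (0.84). The point at 76% of that stretch is not the path's end: its energy stands 46.2 kcal/mol above the minimum at the product end of the path. The step as a whole carries a -77.6 kcal/mol reaction energy in electronic energy between the minima at the two ends of the path at B3LYP-D3(BJ)/def2-SVP in the gas phase.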